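`[CH:6]#[N+:1][O-:9].CCN(C)[C:8]#[N:3]>>CCN(C)[c:8]1[o:9][n:1][cH:6][n:3]1`

`Br[C:6]#[N+:1][O-:9].CCN(C)[C:8]#[N:3]>>CCN(C)[c:8]1[o:9][n:1][c:6](Br)[n:3]1`

Each of the two reactions drawn here, read from left to right, is a 1,3-dipolar cycloaddition of a nitrile oxide to a cyano group.

The hydrogen member and the bromo member share one partner, a cyanamide: a cyano group, with C8 triply bonded to N3, attached through C8 to an amine nitrogen that carries one ethyl and one methyl group. The other molecule in each member is a nitrile oxide, a chain of C6, N1 and O9 with C6 triply bonded to N1, a formal positive charge on N1 and a formal negative charge on O9. In both members two bonds form, C6-N3 and O9-C8, and no bond breaks as drawn. C6-N1 and N3-C8, triple bonds in the reactants, each drop to a double bond when the new ring is written with localised double bonds. The one group that is changed stands on C6, an atom that gains a bond: the hydrogen member has a hydrogen atom there, the bromo member a bromine atom. Each product is a five-membered oxadiazole ring, running O9, N1, C6, N3, C8, with the amine nitrogen on C8 and the varied group still on C6, between N1 and N3.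

The numbers compared are barriers at B3LYP-D3(BJ)/def2-SVP in the gas phase; a barrier means, for both members, the height above the separated molecules; each structure is optimised at B3LYP-D3(BJ)/def2-SVP, and the harmonic frequencies are computed on it at the same level; at 1.0 kcal/mol or less a gap counts as too close to call; for the free energies every molecule counts as an ideal gas at 1 atm and 298.15 K; from two separated molecules a barrier in free energy also counts the free motion that is lost when the two move as one at the saddle point, which the electronic energy leaves out.

The hydrogen member's barrier stands at 9.5 kcal/mol and the bromo member's at 7.0 kcal/mol in electronic energy: the two lie 2.5 kcal/mol apart, and the bromo member has the lower barrier.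

In free energy the barrier is 21.4 kcal/mol for the hydrogen member and 18.9 kcal/mol for the bromo member: the two lie 2.5 kcal/mol apart, and the bromo member has the lower barrier.

The change from electronic energy to free energy moves the hydrogen member's barrier by +11.9 kcal/mol and the bromo member's by +11.9 kcal/mol; the gap, the bromo member's barrier less the hydrogen member's, stays at -2.5 kcal/mol: unchanged to the tenth.

For the 60 pairs counted in this class, which 45 reactions make up, the median size of a barrier's move is 12.4 kcal/mol, that of a gap's move 0.7 kcal/mol; 1.2 kcal/mol or less is the move of eight gaps in ten; the order that is called in electronic energy, in 44 pairs, stands in free energy in 36, is turned round in none and is too close to call in 8; the class's count takes in this pair too.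

With a further pair of the class in view, the gap in electronic energy stands for the gap in free energy, give or take 1.2 kcal/mol in eight cases of ten; a barrier by itself moves by 12.4 kcal/mol in the median, at least twice as far as a gap (0.7 kcal/mol); these numbers are on the change of the kind of energy alone, not on how true the harmonic treatment is.

This pair's gap moves by 0.0 kcal/mol, within the allowance of 1.2 kcal/mol; the order of the two holds, with the bromo member the lower in electronic energy as in free energy.

How often such an estimate holds was counted on some computed cases of the class; for further cases it may hold less often.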